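The bonds to be made and broken stand in `N#C[C:1]#[C:2][CH2:9][O:4][S@:7](=O)c1ccccc1>>N#C[C:1](=[C:2]=[CH2:9])[S:7](=O)(c1ccccc1)=[O:4]`: C1-S7 forms and C9-O4 breaks. The step drawn here, read from left to right, is a [2,3] rearrangement of a propargyl sulfinate to an allenyl sulfone. In the reactant an open chain runs from the cyano group through C1, which is triple-bonded to C2, to the methylene carbon C9, and on through O4 to S7. S7 bears O4, a doubly bonded oxygen and a phenyl ring, and the drawing fixes its configuration. C1 and S7 stand at the two ends of this stretch, with C2, C9 and O4 between them. At the saddle point the reacting atoms C1, C2, C9, O4 and S7 form a ring of five atoms. New in the product is an allene: C1-C2 is now a double bond, C2-C9 rises to a double bond, and C9 is a terminal methylene. C1 bears the cyano group and S7. O4-S7 rises to a double bond, and S7 is the sulfur of a sulfone, with two doubly bonded oxygens, the phenyl ring and C1. Counted from the reactant at its lowest located minimum: electronic energies, gas phase, geometries from B3LYP-D3(BJ)/def2-SVP throughout. This step's barrier reads 33.0 kcal/mol at B3LYP-D3(BJ)/def2-SVP and 26.9 kcal/mol at ωB97M-V/def2-TZVP, a move by -6.1 kcal/mol. In its class the 85 steps computed alike have a median move of -4.6 kcal/mol; between -6.4 kcal/mol and +0.5 kcal/mol fall eight of ten moves: this step lies inside that span. The steps scatter around the class's median move, -4.6 kcal/mol, by more than its size, so mind the allowance first; the class's median added to the barrier at B3LYP-D3(BJ)/def2-SVP estimates the barrier at ωB97M-V/def2-TZVP for a next step computed alike, 5.1 kcal/mol being the allowance: it held in eight of ten or more of these steps. With nothing added this step's barriers at B3LYP-D3(BJ)/def2-SVP and at ωB97M-V/def2-TZVP lie 6.1 kcal/mol apart; the sum comes to 28.4 kcal/mol with the median, 1.5 kcal/mol away: within the allowance. The 85 steps counted include this step.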